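Here is the step as drawn: `n1(c(=O)c(NCC)[c:2](c(n1)C)[CH:9]=[CH2:4])C.C1CC[CH:7]CC1>>c1([c:2]([CH:9][CH2:4][CH:7]2CCCCC2)c(C)nn(c1=O)C)NCC`. I read the groups. C2 is a carbon of a six-membered ring that holds two adjacent nitrogens. It carries the vinyl group, with C9 attached to the ring and C4 as the methylene end. One ring neighbour of C2 bears a methyl group. The other ring neighbour bears an ethylamino group, and beside that carbon stands the ring carbonyl. A methyl group sits on the ring nitrogen next to the carbonyl. C4 bears two hydrogens and nothing else besides C9. The other partner is the cyclohexyl radical, and its open carbon is C7, flanked by two ring methylene groups. One bond forms: C4-C7. C4-C9 drops to a single bond. In the product the open carbon is C9, attached to C2. The change drawn is an attack of a carbon radical at the methylene end of a vinyl arene.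

How large is the barrier? Does one number answer that? Which kind of energy do I quote, and from which zero? I fix my convention now: barriers count from the separate molecules, in gas-phase electronic energy, where nothing else is named. Both energies and geometries were obtained with the neural network potential OrbMol v2.

For this saddle point I take a 2.6 kcal/mol barrier in electronic energy above the separate molecules. Now I change the kind of energy, and I go straight to free energy. The treatment after Grimme gives each vibration an entropy between that of a harmonic oscillator and that of a free rotor, closer to the rotor the softer the vibration, while zero-point energy and enthalpy stay harmonic. On the scale of free energy (low modes treated after Grimme, 298 K, 1 atm), the barrier from the separate molecules is 15.6 kcal/mol higher than in electronic energy. I write down an 18.2 kcal/mol barrier in free energy above the isolated molecules. The path was traced from one starting conformer.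

Now the other choice. Two partners meet here. From where do I count? Counting from the partners' complex instead of the separate molecules puts 6.3 kcal/mol on the electronic barrier. Electronic energy then gives an 8.9 kcal/mol barrier in electronic energy above the complex of the two partners. Free energy gives an 11.8 kcal/mol barrier in free energy above the complex of the two partners.

Where does the step go? This step has a reaction energy that comes to -25.2 kcal/mol in electronic energy between the path's two minima (the zero here is the complex, not the separate molecules). The potential stands in for ωB97M-V/def2-TZVPD. To agree with DFT on steps of this kind, the energy of the separated reactants was raised by four tenths of a kcal/mol.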